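In `[H]/N=[CH:6]\[C:9](=[O:2])/[C:7](O)=[C:8](\C)N>>[H]/N=[CH:6]\[C:8](C)(N)[C:7](O)=[C:9]=[O:2]`, an imine carbon stands next to a ketone carbonyl, and the carbonyl carbon is bonded to one end of a carbon-carbon double bond that bears hydroxyl, methyl and amino groups. The bonds that change in this step: a carbon-carbon bond forms, a carbon-carbon bond breaks, a carbon-carbon single bond becomes a double bond and a carbon-carbon double bond becomes a single bond; the members of its class, steps that start from one molecule, drawn from two public data sets and recomputed here, share this pattern. In the steps of one class the same bonds change and the same ones share an atom; the members have at most 10 non-hydrogen atoms. The imine carbon is C6: it bears one hydrogen, is doubly bonded to a nitrogen that carries its own hydrogen, and is singly bonded to C9. C9 is the ketone carbon, doubly bonded to O2 and singly bonded to C7. C7 carries a hydroxyl group, C8 carries a methyl group and an amino group, and C7 and C8 share the double bond of an enol that is also an enamine. C8-C6 forms and C9-C6 breaks in the same step. C7-C9 rises to a double bond, and C7-C8 drops to a single bond. At the saddle point four of the five labelled atoms, C6, C9, C7 and C8, form a ring, and O2 lies outside it. The product is a ketene: C9 now bears double bonds to C7 and O2, and C8 is a saturated carbon bearing the methyl group, the amino group, C7 and the imine carbon C6. In this class one molecule passes through the saddle point; its barriers here are measured from the minimum at the reactant end of the path, at B3LYP-D3(BJ)/def2-SVP, on that level's own geometries and harmonic frequencies, the gas ideal at 1 atm, 298.15 K. A Gibbs free energy of activation adds to the electronic barrier the changes in zero-point energy, thermal enthalpy and, times minus the temperature, entropy. For this step the calculation gives 71.0 kcal/mol in electronic energy and 68.2 kcal/mol in free energy: its correction is -2.8 kcal/mol. 812 of this class's steps give a median correction of -2.1 kcal/mol; their middle four fifths span -3.8 kcal/mol to -0.1 kcal/mol; the step told here lies inside that range. An estimate for a further step of the class: its electronic barrier with 2.1 kcal/mol taken off, give or take 2.0 kcal/mol; at least four counted steps in five bear that out. Tried on this step: 71.0 kcal/mol with 2.1 kcal/mol taken off comes to 68.9 kcal/mol; the calculation gives 68.2 kcal/mol: 0.7 kcal/mol off, inside the margin.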